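Look at the groups that sit on and next to the reacting atoms in this reaction: `Clc1ccc(/[CH:6]=[S+:7]/[O-:2])cc1.C[C:1]#[C:3]C(F)F>>C[C:1]1=[C:3](C(F)F)[O:2][S:7][C@H:6]1c1ccc(Cl)cc1`. As drawn, from left to right, this step is a 1,3-dipolar cycloaddition of a sulfine (a thiocarbonyl oxide) to an alkyne.

Start with the sulfine, `Clc1ccc(/[CH:6]=[S+:7]/[O-:2])cc1`. What sits on its carbon? C6 bears one hydrogen and a para-chlorophenyl ring, and it is doubly bonded to S7. You will see a formal positive charge on S7 and a formal negative charge on O2, the oxygen singly bonded to S7.

Now the alkyne, `C[C:1]#[C:3]C(F)F`. Its triple bond joins C1 and C3. A methyl group stands on C1 and a difluoromethyl group on C3, so neither alkyne carbon bears a hydrogen and the two ends carry different groups.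

Which end meets which atom of the sulfine? Read it off the labels: C6 bonds to C1, the carbon with the methyl group, and O2 bonds to C3, the carbon with the difluoromethyl group. Two bonds form, then: C6-C1 and O2-C3. C6-S7 drops to a single bond, and C1-C3 drops to a double bond. No bond is drawn as breaking.

What do the reacting atoms look like at the saddle point? O2, S7, C6, C1 and C3 form a ring of five atoms there.

Now the product, `C[C:1]1=[C:3](C(F)F)[O:2][S:7][C@H:6]1c1ccc(Cl)cc1`. What is new in it? You find a five-membered ring with oxygen and sulfur as neighbours, and the formal charges are gone. C6 is now a stereocentre, bearing its hydrogen and the para-chlorophenyl ring.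

On geometries from B3LYP-D3(BJ)/def2-SVP throughout: electronic energies in the gas phase, with barriers from the complex of the two partners. This step's barrier is 18.5 kcal/mol at B3LYP/def2-SVP and 17.5 kcal/mol at B3LYP-D3(BJ)/def2-SVP: it moves by -1.0 kcal/mol. The class's own record, 45 steps computed alike: a median move of -2.6 kcal/mol, eight of ten from -4.0 kcal/mol to -1.4 kcal/mol: this step lies over the upper end of that span. A next step of this class computed alike: its barrier at B3LYP/def2-SVP plus the class's median, give or take 1.4 kcal/mol, is what to expect at B3LYP-D3(BJ)/def2-SVP: it held in eight of ten or more of these steps. For this step the sum did not come within the allowance: 15.9 kcal/mol, 1.6 kcal/mol from its barrier at B3LYP-D3(BJ)/def2-SVP; without the median added the miss is 1.0 kcal/mol; this step is itself among the 45 steps counted.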